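What could the forecaster see? Only the structures: `CCO[C:6]1=[CH:7][C@@:3](C)([C:9](C)=O)[CH:8]=[CH:4]1>>CCO[C:6]1=[CH:4][C@H:8]([C:9](C)=O)[C:3](C)=[CH:7]1`. What could it not see? Any energy, any length, any bond order. So what does the drawing itself settle? The ring has five members. Its atoms run C6, C7, C3, C8, C4 and back to C6. C3 carries a methyl group and an acetyl group, which is joined through its carbonyl carbon C9. C6 carries an ethoxy group, and C8 is a ring neighbour of C3. The C9-C3 bond breaks and the C9-C8 bond forms. C3-C7 and C4-C6 each rise to a double bond, while C8-C4 and C6-C7 each drop to a single bond. As drawn, from left to right, this step is a [1,5]-sigmatropic shift of an acyl group around a cyclopentadiene ring.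

The methyl group stays on C3 and the ethoxy group stays on C6. What sets the height of the barrier? The forecaster reasoned that an acyl group should migrate much more readily than an alkyl group. It argued that the pi system of the trigonal carbon C9 could interact with the ring in the bridging arrangement. The forecaster expected the ethoxy group on C6 to ease the movement further. The forecaster concluded that the barrier should stay clearly below that of alkyl migration. And what should the transition state look like? C9 should sit roughly midway between C3 and C8. Both partial bonds should be long and of similar length, and the breaking one should be slightly longer than the forming one. The forecaster judged that the transition state should be central.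

Each of these claims needs its number, and an energy needs a convention: here the level is ωB97M-V/def2-TZVP//B3LYP-D3(BJ)/def2-SVP in the gas phase, energies are told in free energy (low modes after Grimme, 1 M) and a barrier is measured from the minimum at the reactant end of the path, save where something else is named. How high is the climb, then? The calculation arrives at a barrier of 23.4 kcal/mol in free energy (low modes after Grimme, 1 M) above the minimum at the reactant end of the path at ωB97M-V/def2-TZVP//B3LYP-D3(BJ)/def2-SVP in the gas phase. The blind forecast of 24.0 kcal/mol for the barrier in free energy (low modes after Grimme, 1 M) above the minimum at the reactant end of the path at ωB97M-V/def2-TZVP//B3LYP-D3(BJ)/def2-SVP in the gas phase was 0.6 kcal/mol too high, which counts as a hit. Does anything lie between the two ends of the path? The path has a single stage. The balance of the step is a -0.4 kcal/mol reaction energy in free energy (low modes after Grimme, 1 M) between the minima at the two ends of the path at ωB97M-V/def2-TZVP//B3LYP-D3(BJ)/def2-SVP in the gas phase.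

What about the bond that breaks? The calculation places C9-C3 measuring 1.56 Å at the reactant end of the path beside C9-C3 measuring 1.94 Å at the transition state. The forecast of 2.18 Å for C9-C3 was 0.24 Å too long. And the bond that forms? On that side the computed path has C9-C8 measuring 1.54 Å at the product end of the path and C9-C8 measuring 1.92 Å at the transition state. The forecast of 2.12 Å for C9-C8 was 0.20 Å too long. How do the two compare at the saddle point? C9-C8 at the transition state, 1.92 Å, and C9-C3, 1.94 Å, are about the same.

A length alone cannot say how much of a bond remains, and the measure for that must be defined: by bond order is meant the Wiberg bond order in the IAO basis, by charge the IAO charge, at B3LYP-D3(BJ)/def2-SVP. The two bonds to the migrating carbon show a bond order of 0.41 for C9-C3 at the transition state and a bond order of 0.42 for C9-C8. Around the ring stand a bond order of 1.30 for C3-C7 and a bond order of 1.35 for C4-C6. Beside them stand a bond order of 1.35 for C8-C4 and a bond order of 1.37 for C6-C7.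

What happens to the charge on the three carbons involved? The migrating carbon has 0.39 e on C9 at the reactant end of the path, set beside 0.38 e on C9 at the transition state. The carbon it departs from has 0.00 e on C3 at the reactant end of the path, set beside 0.02 e on C3 at the transition state. The carbon it arrives at has -0.14 e on C8 at the reactant end of the path, set beside -0.15 e on C8 at the transition state.

One question remains: how far has each bond come? C9-C3 has covered 56% of the way to its product bond order, and C9-C8 has covered 44% of the way to its product bond order. The two forming and breaking bonds have made 50% of their change in bond order on average. The blind forecast that the transition state would be central holds: the saddle point is central.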